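The bonds to be made and broken are read from `C[CH2:5]\[CH:3]=[CH:6]/[CH:4]=[CH:2]\C=C\Cl>>C/[CH:5]=[CH:3]/[CH:6]=[CH:4]\[CH2:2]/C=C/Cl`: H5-C2 forms and H5-C5 breaks. H5 leaves C5, which carries the methyl group, and arrives at C2, which carries the chloroethenyl group, at the other end of the five-carbon stretch C5-C3-C6-C4-C2. Along that stretch, C5-C3 rises to a double bond, C6-C4 rises to a double bond, C3-C6 drops to a single bond and C4-C2 drops to a single bond. The step drawn here, read from left to right, is a [1,5]-sigmatropic hydrogen shift. How high is the saddle point between these two structures? And which number deserves the name of barrier, when the energy comes in several kinds and the count can start from more than one point?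

For a common footing, what follows is electronic energy at ωB97M-V/def2-TZVP on geometries from B3LYP-D3(BJ)/def2-SVP in the gas phase wherever nothing else is named, with each barrier counted from the reactant at its lowest located minimum. On that footing the saddle point carries a barrier of 41.9 kcal/mol in electronic energy above the reactant at its lowest located minimum at ωB97M-V/def2-TZVP//B3LYP-D3(BJ)/def2-SVP in the gas phase. The zero-point term is the next step away from the bare electronic energy, and with it the step shows a barrier of 38.2 kcal/mol in electronic energy with zero-point energy above the reactant at its lowest located minimum at ωB97M-V/def2-TZVP//B3LYP-D3(BJ)/def2-SVP in the gas phase. Going from electronic energy to electronic energy with zero-point energy at B3LYP-D3(BJ)/def2-SVP in the gas phase lowers the barrier, counted from the reactant at its lowest located minimum, by 3.7 kcal/mol. Enthalpy is the next kind, and here the calculation arrives at a barrier of 37.7 kcal/mol in enthalpy above the reactant at its lowest located minimum at ωB97M-V/def2-TZVP//B3LYP-D3(BJ)/def2-SVP in the gas phase. Going from electronic energy to enthalpy at B3LYP-D3(BJ)/def2-SVP in the gas phase lowers the barrier, counted from the reactant at its lowest located minimum, by 4.2 kcal/mol.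

The free energy of activation is the difference in Gibbs free energy between the transition state and the starting reactant, the quantity that enters the rate constant of a step. For this step the saddle point stands at a barrier of 39.7 kcal/mol in free energy (harmonic, 1 atm) above the reactant at its lowest located minimum at ωB97M-V/def2-TZVP//B3LYP-D3(BJ)/def2-SVP in the gas phase. Going from electronic energy to free energy (harmonic, 1 atm) at B3LYP-D3(BJ)/def2-SVP in the gas phase lowers the barrier, counted from the reactant at its lowest located minimum, by 2.2 kcal/mol. The treatment of the low modes is a further choice within free energy, and the Grimme form leads to a barrier of 39.0 kcal/mol in free energy (low modes after Grimme, 1 atm) above the reactant at its lowest located minimum at ωB97M-V/def2-TZVP//B3LYP-D3(BJ)/def2-SVP in the gas phase. Going from electronic energy to free energy (low modes after Grimme, 1 atm) at B3LYP-D3(BJ)/def2-SVP in the gas phase lowers the barrier, counted from the reactant at its lowest located minimum, by 2.9 kcal/mol. The standard state is the last choice of this kind: the harmonic treatment gives a barrier of 39.7 kcal/mol in free energy (harmonic, 1 M) above the reactant at its lowest located minimum at ωB97M-V/def2-TZVP//B3LYP-D3(BJ)/def2-SVP in the gas phase, and the Grimme form gives a barrier of 39.0 kcal/mol in free energy (low modes after Grimme, 1 M) above the reactant at its lowest located minimum at ωB97M-V/def2-TZVP//B3LYP-D3(BJ)/def2-SVP in the gas phase.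

From where is the climb counted? The minimum at the reactant end of the path is a starting point of its own, and from it the electronic energy of the saddle point gives a barrier of 37.0 kcal/mol in electronic energy above the minimum at the reactant end of the path at ωB97M-V/def2-TZVP//B3LYP-D3(BJ)/def2-SVP in the gas phase.

Where does the step lead? The step has a reaction energy in electronic energy between the minima at the two ends of the path at B3LYP-D3(BJ)/def2-SVP in the gas phase that comes to 0.8 kcal/mol. The step also has a reaction energy in electronic energy between the minima at the two ends of the path at ωB97M-V/def2-TZVP//B3LYP-D3(BJ)/def2-SVP in the gas phase that comes to -1.1 kcal/mol.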